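A: For `Cc1cc[c:6]([O:7]/[CH:3]=[N:5]/c2ccccc2)cc1>>Cc1cc[c:6]([N:5](c2ccccc2)[CH:3]=[O:7])cc1`, how can one saddle point carry several barriers, and which one do you mean when you say "the barrier"?

B: Start with the bonds. C6-N5 is the new bond, and C6-O7 breaks, so the ring carbon C6 trades its oxygen for the nitrogen that carries the phenyl ring. In the same step O7-C3 rises to a double bond and C3-N5 drops to a single bond, so that C3 ends as a formyl carbon on N5. The step drawn here, read from left to right, is a Chapman rearrangement.

Between these two structures lies a saddle point with one geometry, and several numbers can be attached to it. So put the questions plainly. How high does it stand? In which kind of energy is that height counted? And from which starting point? A number answers the first question only once the other two are settled.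

Let us fix the convention: barriers are counted from the reactant at its lowest located minimum; unless something else is named they are given in electronic energy, in the gas phase, at ωB97M-V/def2-TZVP//B3LYP-D3(BJ)/def2-SVP. The calculation places the saddle point at a barrier of 45.8 kcal/mol in electronic energy above the reactant at its lowest located minimum at ωB97M-V/def2-TZVP//B3LYP-D3(BJ)/def2-SVP in the gas phase.

That is the bare electronic energy. Now we walk from it along a ladder of kinds of energy, one rung at a time, with the same saddle point and the same reactant. The first rung is a barrier of 44.1 kcal/mol in electronic energy with zero-point energy above the reactant at its lowest located minimum at ωB97M-V/def2-TZVP//B3LYP-D3(BJ)/def2-SVP in the gas phase. The second rung is a barrier of 44.0 kcal/mol in enthalpy above the reactant at its lowest located minimum at ωB97M-V/def2-TZVP//B3LYP-D3(BJ)/def2-SVP in the gas phase. The third rung is a barrier of 43.8 kcal/mol in free energy (harmonic, 1 atm) above the reactant at its lowest located minimum at ωB97M-V/def2-TZVP//B3LYP-D3(BJ)/def2-SVP in the gas phase. As a shift, going from electronic energy to free energy (harmonic, 1 atm) at B3LYP-D3(BJ)/def2-SVP in the gas phase lowers the barrier, counted from the reactant at its lowest located minimum, by 2.0 kcal/mol.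

The treatment of the low vibrational modes is the next thing to vary. With that change the saddle point stands at a barrier of 44.0 kcal/mol in free energy (low modes after Grimme, 1 atm) above the reactant at its lowest located minimum at ωB97M-V/def2-TZVP//B3LYP-D3(BJ)/def2-SVP in the gas phase.

A standard state is the fixed reference at which each species is taken: for a dissolved species a chosen concentration, for a gas a chosen pressure. The two entries for the other standard state are a barrier of 43.8 kcal/mol in free energy (harmonic, 1 M) above the reactant at its lowest located minimum at ωB97M-V/def2-TZVP//B3LYP-D3(BJ)/def2-SVP in the gas phase and a barrier of 44.0 kcal/mol in free energy (low modes after Grimme, 1 M) above the reactant at its lowest located minimum at ωB97M-V/def2-TZVP//B3LYP-D3(BJ)/def2-SVP in the gas phase.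

Now the starting point. The left side of the reaction is one molecule, so there are no partners to separate. A further start can still be named. For that start the calculation has a barrier of 45.8 kcal/mol in electronic energy above the minimum at the reactant end of the path at ωB97M-V/def2-TZVP//B3LYP-D3(BJ)/def2-SVP in the gas phase.

Finally, where does the step lead? It arrives at `Cc1cc[c:6]([N:5]([CH:3]=[O:7])c2ccccc2)cc1`, with the formyl group on N5. The path ends with a reaction energy of -17.9 kcal/mol in electronic energy between the minima at the two ends of the path at B3LYP-D3(BJ)/def2-SVP in the gas phase. Beside it stands a reaction energy of -17.9 kcal/mol in electronic energy between the minima at the two ends of the path at ωB97M-V/def2-TZVP//B3LYP-D3(BJ)/def2-SVP in the gas phase.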